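`C[C@@H:4]1[C:3](=O)[CH:1]=[C:2]1c1c(F)c(F)c(F)c(F)c1F>>C/[CH:4]=[C:2](/c1c(F)c(F)c(F)c(F)c1F)[CH:1]=[C:3]=O`

`C[C@@H:4]1[C:3](=O)[CH:1]=[C:2]1C1OCCO1>>C/[CH:4]=[C:2](/C1OCCO1)[CH:1]=[C:3]=O`

The pair shown is made of two reactions of a single class: from left to right as drawn, an electrocyclic ring opening of a cyclobutenone to a vinylketene each time.

Same in the pentafluorophenyl member and the 1,3-dioxolan-2-yl member: a methyl group on C4 and an oxygen double-bonded to C3. Left-hand side of each: a four-membered carbon ring, C1, C2, C4, C3 in ring order, with C3 as the carbonyl carbon, a ring double bond C1-C2, and a hydrogen on each of C1 and C4. Right-hand side of each: those four atoms form an open chain running from C4 through C2 and C1 to C3, with the oxygen at the end on C3.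

Bond changes, told once for both. C3-C4 breaks. C3-C1 rises to a double bond, so C3 ends up with two double bonds, one to C1 and one to oxygen. C2-C4 rises to a double bond. C1-C2 drops to a single bond.

The one group that differs sits on C2. In the pentafluorophenyl member it is a six-membered carbon ring with fluorine on five of its carbons, joined to C2 through the sixth. In the 1,3-dioxolan-2-yl member it is a saturated five-membered ring of three carbons and two oxygens, joined to C2 through the carbon between the two oxygens. On both sides the group is bonded directly to C2, an atom whose bonds change: C2 is one end of C1-C2 and of C2-C4. C2 is also bonded to C4, one end of C3-C4.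

Only the level changes; the reaction energies stay electronic and in the gas phase; reaction energies are ranked with their signs, the more negative being the lower, and not ranked at 1.0 kcal/mol or less apart; for both members the reaction energy is taken between the reactant and the product, each at its lowest located minimum, right-hand side less left-hand side; the structures of reactants and products were optimised once, at B3LYP-D3(BJ)/def2-SVP, and both levels use them.

At B3LYP-D3(BJ)/def2-SVP the pentafluorophenyl member shows a reaction energy of 0.5 kcal/mol, the 1,3-dioxolan-2-yl member one of -7.7 kcal/mol, so that the 1,3-dioxolan-2-yl member lies 8.2 kcal/mol lower.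

The pentafluorophenyl member has a reaction energy of -2.3 kcal/mol at B3LYP-D3(BJ)/def2-TZVP, the 1,3-dioxolan-2-yl member one of -9.3 kcal/mol; the difference comes to 7.0 kcal/mol, and the lower value belongs to the 1,3-dioxolan-2-yl member.

The 1,3-dioxolan-2-yl member's reaction energy less the pentafluorophenyl member's equals the energy of an exchange on paper, in which the 1,3-dioxolan-2-yl member's reaction runs forwards and the pentafluorophenyl member's backwards.

On going from B3LYP-D3(BJ)/def2-SVP to B3LYP-D3(BJ)/def2-TZVP the reaction energy of the pentafluorophenyl member shifts by -2.8 kcal/mol, the one of the 1,3-dioxolan-2-yl member by -1.6 kcal/mol: the difference goes from -8.2 kcal/mol to -7.0 kcal/mol, a change of 1.2 kcal/mol.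

For this class the count runs over 350 pairs, which draw on 307 reactions: this change of level shifts a reaction energy by 1.9 kcal/mol and the difference within a pair by 0.7 kcal/mol, median sizes; in eight pairs out of ten the difference changes by at most 1.4 kcal/mol; a lower member can be named at B3LYP-D3(BJ)/def2-SVP in 259 pairs: at B3LYP-D3(BJ)/def2-TZVP the same member is lower in 220, the other in none, and the call is too close in 39; that count includes this pair.

For a pair of the class that was not counted, the difference at B3LYP-D3(BJ)/def2-SVP serves as the estimate at B3LYP-D3(BJ)/def2-TZVP, to within 1.4 kcal/mol eight times out of ten; the ranking is kept in 220 of 259 ranked pairs; single reaction energies are shifted at least twice as much, 1.9 kcal/mol against 0.7 kcal/mol in the median; the 1.4 kcal/mol reflects how the differences scatter, not how accurate either level is.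

This pair: a change of 1.2 kcal/mol in the difference, within the 1.4 kcal/mol that covers eight pairs in ten; the ranking is the same both times: the 1,3-dioxolan-2-yl member lies lower at B3LYP-D3(BJ)/def2-SVP and at B3LYP-D3(BJ)/def2-TZVP.

How often such an estimate holds was counted on some computed cases of the class; for further cases it may hold less often.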